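What has to be held fixed before two reactions can be compared? Both start from the same dipole, `C=[N+]([CH2-])C`, and both join it to an alkene with a terminal methylene end. The two reactions as drawn are `C[N+:1](=[CH2:6])[CH2-:5].COC[CH:9]=[CH2:4]>>COC[C@H:9]1[CH2:5][N:1](C)[CH2:6][CH2:4]1` and `C[N+:1](=[CH2:6])[CH2-:5].C[CH:9]=[CH2:4]>>C[N:1]1[CH2:6][CH2:4][C@H:9](C)[CH2:5]1`. In each, C5-C9 and C6-C4 form, and the product holds a ring of five atoms: N1, C5, C9, C4 and C6.

What, then, is different? Only the group on C9, which is methyl in one reaction and methoxymethyl in the other. C9 is itself an atom that gains a bond, so the change stands directly on a reacting atom. In the methoxymethyl group, an oxygen stands beyond the methylene attached to that carbon.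

Four things need to be known. Does the barrier respond to this change at all? Does the bond at C9 respond? Does the bond at the other end of the alkene respond? And where does each step end?

The barrier comes first, and it needs a convention: the level is ωB97M-V/def2-TZVP//B3LYP-D3(BJ)/def2-SVP in the gas phase, the energies are given in electronic energy and a barrier is counted from the separated molecules, unless something else is named. On that footing, from the methyl member to the methoxymethyl member the barrier in electronic energy above the separated molecules at ωB97M-V/def2-TZVP//B3LYP-D3(BJ)/def2-SVP in the gas phase goes down by 2.5 kcal/mol, from 1.0 kcal/mol to -1.5 kcal/mol.

One difference in one number does not yet locate the effect within the step. The transition states have to be opened up, and each member has an endo one in the calculation. Two terms need fixing here: by bond order is meant the Wiberg bond order in the IAO basis, by charge the IAO charge, at B3LYP-D3(BJ)/def2-SVP.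

The group stands on C9. The bond to ask about next is therefore the one that C9 receives, with C6-C4 as the bond to set beside it. At the transition state of the methyl member, C5-C9 and C6-C4 are about equally far along. Turning to the other member, C6-C4 and C5-C9 are about equally far along at the transition state of the methoxymethyl member.

How far along the path do these structures lie? The transition state is early in both members. And the remaining measures of the reacting atoms? The two members are about the same in the mean share of their change in bond order that the two forming bonds have made, the charge on C6, the charge on C5, the charge on C4 and the synchronicity, all at the transition state.

One atom is still open: C9, the carrier of the group. The optimised structures have a charge of -0.15 e on C9 at the transition state of the methyl member, beside a charge of -0.17 e on C9 at the transition state of the methoxymethyl member.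

Where does each step end? The reaction energy in electronic energy between the separate, relaxed molecules of the two sides at ωB97M-V/def2-TZVP//B3LYP-D3(BJ)/def2-SVP in the gas phase for the methyl member, -73.4 kcal/mol, is higher than that for the methoxymethyl member, -75.9 kcal/mol.

A sceptic has one question left: how do the two barriers stand where the structures were optimised? The barrier in electronic energy above the separated molecules at B3LYP-D3(BJ)/def2-SVP in the gas phase for the methyl member, -2.1 kcal/mol, is higher than that for the methoxymethyl member, -6.0 kcal/mol.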